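A: The forecaster could see the structures, the bonds that change, the level, the medium and the question; it could see no number from the calculation.

B: Then show me what it could see.

A: The reaction as drawn: `c1(ccccc1)-c1[s:9][c:4]c(N(C(NN2CCOCC2)=O)C[CH:8]=[CH2:5])n1>>N1(NC(N2c3[c:4]([CH2:5][CH:8]C2)[s:9]c(-c2ccccc2)n3)=O)CCOCC1`. The step is an attack of an aryl radical on an allyl group that makes a six-membered ring.

B: Which atoms are involved?

A: C5 is the terminal alkene carbon, and C4 is the ring carbon bonded to S9. C5-C4 forms, and C5-C8 becomes a single bond. In the product, C8 carries the radical.

B: What did the forecaster make of the energy?

A: It reasoned that the new sigma bond would be much stronger than the pi bond lost. It also reasoned that the radical would be highly reactive. The step should therefore be strongly exothermic, with an early transition state and a forming bond that would be long there.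

B: And the tether?

A: The forecaster argued that the tether would add a cost. It reasoned that the wide exterior angles of the five-membered ring would splay the radical orbital away from the nitrogen substituent, so that the allyl arm would have to reach across a wider gap.

B: Where did that leave its estimate?

A: It expected a low but clearly nonzero barrier, above that of an addition without a tether, and a forming C5-C4 bond typical of an early radical addition.

B: Before the numbers, what is their setting?

A: Counting starts at the minimum on the reactant side, in gas-phase electronic energy. Both energies and geometries were taken from a neural network potential, OrbMol v2.

B: How high is the climb?

A: The calculation arrives at a barrier that comes to 8.6 kcal/mol; the blind guess of 7.5 kcal/mol for the barrier turned out 1.1 kcal/mol too low. One initial conformer lies behind the barrier.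

B: And the step as a whole?

A: It comes with a reaction energy of -38.3 kcal/mol from the first minimum to the last.

B: What do the bonds look like, picture by picture?

A: Side by side, the alkene bond shows a C5-C8 distance of 1.32 Å at the path's start, C5-C8 at 1.34 Å at the saddle and C5-C8 at 1.49 Å at the product end of the path. The ring bond to sulfur shows S9-C4 of length 1.67 Å at the path's reactant end, S9-C4 at 1.70 Å at the saddle and S9-C4 at 1.72 Å at the path's product end.

B: And the new bond?

A: The optimised structure of the new ring has C5-C4 measuring 1.50 Å at the end of the path. Next comes C5-C4 at 2.40 Å in the transition state; the forecast of 2.30 Å for C5-C4 came out 0.10 Å too short. The potential was built to copy ωB97M-V/def2-TZVPD.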